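Which bonds change in the step `C[C:4]1=[C:8](C)[C@H:1](c2ccoc2)[C:2]1=O>>C[C:4](/[C:8](C)=[CH:1]/c1ccoc1)=[C:2]=O`, and how high is its barrier?

C2-C1 breaks, and that is the one bond that has to be broken. No bond has to be made between atoms that stand unbonded in the reactant. Three other bonds change their order as drawn: C2-C4 rises to a double bond, C8-C1 rises to a double bond and C4-C8 drops to a single bond. Those four changes are the whole of the step.

The reactant is a cyclobutenone, a four-membered ring ketone whose ring runs C1, C2, C4, C8 and back to C1. C2 carries the carbonyl oxygen. C4 and C8 each carry a methyl group and share the double bond of the ring. C1 carries a hydrogen and a furan ring, attached through a furan carbon that is not bonded to the furan oxygen, and C1 is the one stereocentre of the molecule.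

The bookkeeping takes two electron pairs. The pair of C2-C1 goes to the link between C8 and C1, and the second pair of C4-C8 goes to the link between C2 and C4. Both drawn structures are neutral, with no formal charge on any atom.

The product has no four-membered ring: an open chain runs from the oxygen through C2, C4, C8 and C1 to the furan ring. C2 now has two neighbours, the oxygen and C4, with a double bond to each, so the chain ends in a ketene. C1 now has three neighbours, so its stereocentre is gone. As drawn, the furan ring on C1 and the atom C4 on C8 stand on opposite sides of the double bond between C8 and C1. None of the bonds of the furan ring changes.

No structure was relaxed in a solvent: each number there rests on single points at the gas-phase geometries and is set against the gas phase; energies are electronic, at B3LYP-D3(BJ)/def2-SVP, the barrier counted from the minimum at the reactant end of the path; 0.5 kcal/mol or less counts as about the same. The calculation finds a barrier of 23.0 kcal/mol in the gas phase for this ring opening. The step joins two neutral structures, the closed four-membered ring and the open chain. With the conductor-like model, acetonitrile raises the barrier by 1.4 kcal/mol; toluene raises it by 0.8 kcal/mol. With SMD, acetonitrile raises the barrier by 1.4 kcal/mol; toluene raises it by 1.0 kcal/mol. The conductor-like model and SMD lie within 0.5 kcal/mol of each other in the barrier, for each solvent. Both methyl groups stay on C4 and C8 across the step. The charges are IAO charges. The labelled atoms are the ring carbons of the reactant as drawn, C1, C2, C4 and C8, where C2-C1 breaks, C2-C4 and C8-C1 rise to double bonds and C4-C8 drops to a single bond. The labelled atoms bear 0.15 e more charge, whatever its sign, at the transition state than at the reactant end of the path. Take 100 steps computed alike whose labelled atoms bear over 0.10 e more charge, signs aside, at the transition state: acetonitrile in the conductor-like model lowers the barrier in 64 of them, leaves it about the same in 21 and raises it in 15; this step is among the 15 with the higher barrier; in SMD acetonitrile raises this step's barrier.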